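`CC(=O)[C:3]#[N+:1][O-:9].C1CC([CH:4]=[CH2:8])C1`

Five atoms carry everything that changes here: C3, N1 and O9 of one molecule, C4 and C8 of the other. At the transition state these reacting atoms form a ring of five. Before any number is trusted, the drawing has to be read with care.

The three-atom partner is `CC(=O)[C:3]#[N+:1][O-:9]`. In it C3 bears an acetyl group and is triply bonded to N1, which carries a formal positive charge; O9 carries the formal negative charge. The other partner is `C1CC([CH:4]=[CH2:8])C1`, a vinyl group on a cyclobutane ring, with C4 attached to that ring and C8 as the methylene end. The product is `CC(=O)[C:3]1=[N:1][O:9][CH2:8][C@@H:4]1C1CCC1`. Reading the two sides against each other, C3-C4 forms and O9-C8 forms. In the drawing C3-N1 goes from triple to double, and C4-C8 drops to a single bond. The cyclobutyl group ends up on C4, next to the acetyl-bearing C3, while O9 is joined to the methylene carbon.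

What has to be known? How many stages does the path have? Where on it does the transition state lie? How long are the two new bonds there, and how high is the climb?

Two conventions come in front of any value. For the bonds, bond orders are Wiberg bond orders in the IAO basis. For the energies, the level is B3LYP-D3(BJ)/def2-SVP in the gas phase and the energies are given in electronic energy, unless something else is named; a barrier is counted from the complex of the two partners.

On the number of stages, the path runs in one stage. That leaves a single saddle point to locate, and the path can be walked from the reactant end.

The thing to look at near the start of the stretch is the pair of gaps that are to close, one from C3 to C4 and one from O9 to C8. The computed path shows that at 3% of the stretch of the path in which the bonds change the electronic energy at B3LYP-D3(BJ)/def2-SVP in the gas phase is 9.2 kcal/mol above the complex of the two partners, with C3-C4 at 2.54 Å (bond order 0.06), O9-C8 at 2.75 Å (0.05).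

The next thing a sceptic wants is the top itself. Where is it? According to the calculation, the transition state lies at 29% of the stretch of the path in which the bonds change. Taken as a verdict on position, judged by how far the bond changes have come, the transition state is early. What do the same two gaps look like at that place, and what does the energy stand at? There, at 29% of the stretch of the path in which the bonds change the electronic energy at B3LYP-D3(BJ)/def2-SVP in the gas phase is 12.9 kcal/mol above the complex of the two partners, with C3-C4 at 2.22 Å (bond order 0.26), O9-C8 at 2.50 Å (0.17).

A further question concerns each new bond by itself: at what place on the stretch does it reach the midpoint of its change? For the carbon-carbon bond, C3-C4 is half changed at 45% of the stretch of the path in which the bonds change. For the carbon-oxygen bond, O9-C8 is half changed at 56% of that stretch.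

Last comes the height, and whether it depends on the method used to evaluate it. The climb along the path comes out as a 12.9 kcal/mol barrier in electronic energy above the complex of the two partners at B3LYP-D3(BJ)/def2-SVP in the gas phase. On the same geometries, a second evaluation yields a 15.0 kcal/mol barrier in electronic energy above the complex of the two partners at ωB97M-V/def2-TZVP//B3LYP-D3(BJ)/def2-SVP in the gas phase.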